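`CO/[CH:1]=[CH:6]\[CH2:5][O:2][C:4]#[N:8]`

The ring in which the bonds change has six atoms, C1, C6, C5, O2, C4 and N8: `CO/[CH:1]=[CH:6]\[CH2:5][O:2][C:4]#[N:8]>>CO[C@@H:1]([CH:6]=[CH2:5])[N:8]=[C:4]=[O:2]`. The reactant is a cyanate. Its cyano carbon C4 is triply bonded to N8 and singly bonded to O2, and O2 is joined to the methylene carbon C5. C5 is attached to C6, and C6 is double-bonded to C1, which bears a hydrogen and a methoxy group, drawn cis to C5 across that double bond. In the reaction N8-C1 forms and O2-C5 breaks. C6-C1 drops to a single bond, C5-C6 rises to a double bond, C4-O2 rises to a double bond, and N8-C4 drops from a triple to a double bond. The product is an isocyanate: C1 now bears N8, whose cumulated chain runs through C4 to O2, and a vinyl group made up of C6 and C5, and C1 is drawn as a stereocentre. Of this reaction's class 47 reactions are computed by us and summarised on a card (the numbers of one class's reactions, counted together); each is, as drawn, a [3,3]-sigmatropic rearrangement of an allylic cyanate or thiocyanate to an isocyanate or isothiocyanate; without exception they start from an allyl cyanate. The card's reactions differ from one another in the (Z) group on the end carbon of the allyl part of the cyanate; in all else that is drawn they are alike. Energies are electronic energies at ωB97M-V/def2-TZVP//B3LYP-D3(BJ)/def2-SVP in the gas phase; a barrier counts from the minimum at the reactant end of the path. The card's barriers: median 18.9 kcal/mol; eight in ten from 13.8 kcal/mol to 21.0 kcal/mol. Estimating each member by the median of all the others gives a mean absolute error of 1.7 kcal/mol, and 70% of the members come out within two kcal/mol. Estimated from the other members alone, this reaction's barrier is 19.0 kcal/mol. 12.4 kcal/mol is the barrier from this reaction's own calculation. The range of eight in ten of the card's barriers has this one under its lower end. The estimate missed by 6.6 kcal/mol, too high; that is larger than the card's mean error of 1.7 kcal/mol. At the saddle point, N8-C1 spans 2.42 Å to 2.66 Å over the card's middle eight tenths, is estimated at 2.52 Å and calculated at 2.66 Å; O2-C5 spans 2.02 Å to 2.08 Å over the card's middle eight tenths, is estimated at 2.04 Å and calculated at 2.03 Å.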